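The reactant `OCc1[n:3][cH:4][nH]n1` is a five-membered ring of three nitrogen and two carbon atoms. One ring carbon bears a hydroxymethyl group. The other ring carbon is C4, which carries the hydrogen H4 and sits between two ring nitrogens. One of these neighbours already bears a hydrogen of its own; the other is N3, drawn bare, and N3 is in turn joined to the carbon that holds the hydroxymethyl group. In the product `OCc1n[nH][c-:4][nH+:3]1` the former H4 stands on N3, which is now drawn with a positive formal charge, and C4 is drawn with a negative one. Written with labels, the step is `OCc1n[nH][cH:4][n:3]1>>OCc1n[nH][c-:4][nH+:3]1`. Two bonds are involved: C4-H4 breaks, and N3-H4 forms. C4 and N3 are direct neighbours in the ring, so the hydrogen moves from one atom to the adjacent one.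

From the structures alone, the forecaster reasoned that the hydroxymethyl group would stay a spectator and that no second molecule could relay the hydrogen. The hydrogen would then have to cross directly over the ring bond between the two atoms in a tight three-centred arrangement. The forecaster argued that the acute angle at the migrating atom and the poor overlap there should make the crossing costly, and that the barrier should lie in the range it thought typical of such shifts in rings. The forecaster judged the product to be the poorer of the two structures in energy, and it reasoned that the transition state should therefore be late. In a bridging arrangement of this kind the two bonds were expected to change together. The path was expected to run in one stage over one saddle.

Following the path calls for two conventions. On the energies: unless something else is named, an energy here is an electronic energy at B3LYP-D3(BJ)/def2-SVP in the gas phase, and a barrier is counted from the minimum at the reactant end of the path. On the bonds, by bond order is meant the Wiberg bond order in the IAO basis.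

The place to look at is the triangle of C4, H4 and N3 at the top of the profile. 47% into the stretch of the path in which the bonds change, the electronic energy at B3LYP-D3(BJ)/def2-SVP in the gas phase stands at 74.8 kcal/mol above the minimum at the reactant end of the path; N3-H4 is 1.25 Å long (bond order 0.41), C4-H4 is 1.30 Å long (0.46). As to where the saddle stands, the transition state comes at 47% of the stretch of the path in which the bonds change. Concerning its position, the blind forecast that the transition state would be late does not hold: judged by how far the bond changes have come, the transition state is central.

The height of the profile comes next. The calculation gives a barrier in electronic energy above the minimum at the reactant end of the path at B3LYP-D3(BJ)/def2-SVP in the gas phase that comes to 74.8 kcal/mol. A single-point energy on the same geometries yields a barrier in electronic energy above the minimum at the reactant end of the path at ωB97M-V/def2-TZVP//B3LYP-D3(BJ)/def2-SVP in the gas phase that comes to 73.6 kcal/mol. Set against this height, the blind forecast of 70.0 kcal/mol for the barrier in electronic energy above the minimum at the reactant end of the path at B3LYP-D3(BJ)/def2-SVP in the gas phase was 4.8 kcal/mol too low.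

How do the two bonds share the stretch between them? For the bond to carbon, C4-H4 reaches half of its change at 46% of the stretch of the path in which the bonds change. For the bond to nitrogen, N3-H4 reaches half of its change at 50% of that stretch. On the sequence: the blind forecast that the two bonds would change together along the path is left without a verdict here.

Beyond the saddle the thing to watch is the distance of H4 from each of its two partners on the product side. 71% into the stretch of the path in which the bonds change, the electronic energy at B3LYP-D3(BJ)/def2-SVP in the gas phase stands at 66.2 kcal/mol above the minimum at the reactant end of the path; N3-H4 is 1.10 Å long (bond order 0.69), C4-H4 is 1.48 Å long (0.17). The blind forecast that the path would run in one stage holds: the path has a single stage.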